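`Cl[C:9]([CH:6]=[C:5]=[O:7])=[O:10].Cl[C:4]#[CH:3]>>Cl[c:9]1[cH:6][c:5](=[O:7])[c:4](Cl)[cH:3][o:10]1`

`Cl[C:9]([CH:6]=[C:5]=[O:7])=[O:10].Fc1ccc([C:4]#[CH:3])cc1>>Fc1ccc(-[c:4]2[c:5](=[O:7])[cH:6][c:9](Cl)[o:10][cH:3]2)cc1`

One class holds both reactions shown: taken from left to right as drawn, either one is a [4+2] cycloaddition of an alpha-oxoketene with an alkyne to a 4H-pyran-4-one.

The chloro member carries a chlorine atom on C4 where the 4-fluorophenyl member carries a 4-fluorophenyl ring, and that is the single change between the two structures. The left-hand side of each reaction holds two molecules: the alpha-oxoketene `[O:7]=[C:5]=[CH:6][C:9](=[O:10])Cl` in both, and a terminal alkyne, `[CH:3]#[C:4]Cl` in the chloro member and `[CH:3]#[C:4]c1ccc(F)cc1` in the 4-fluorophenyl member. The right-hand side holds one molecule, `[O:7]=[c:5]1[cH:6][c:9](Cl)[o:10][cH:3][c:4]1Cl` in the chloro member and `[O:7]=[c:5]1[cH:6][c:9](Cl)[o:10][cH:3][c:4]1-c1ccc(F)cc1` in the 4-fluorophenyl member. Its six-membered ring runs through O10, C3, C4, C5, C6 and C9.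

Two bonds are new on the right-hand side, O10-C3 and C5-C4, and they close that ring. No pair of atoms bonded on the left-hand side is parted on the right-hand side. O10-C9 drops to a single bond, C6-C5 drops to a single bond, and C9-C6 rises to a double bond. C3-C4, drawn triple on the left-hand side, is drawn double on the right-hand side.

The changed group sits on C4, an atom whose bonds change, on both sides of the reaction. On the left-hand side C4 is the substituted alkyne carbon, and on the right-hand side it is the ring carbon between C3 and C5. In the 4-fluorophenyl member, the fluorine stands at the para position of the attached ring, further off from those atoms.

Reactants and products keep the structures optimised at B3LYP-D3(BJ)/def2-SVP, where their harmonic frequencies are computed as well; reaction energies are ranked with their signs, the more negative being the lower, and not ranked at 1.0 kcal/mol or less apart; the reaction energies compared come from the single level B3LYP-D3(BJ)/def2-SVP, for the gas phase; right-hand side less left-hand side, taken between the separate, relaxed molecules of the two sides: that is either member's reaction energy; in the zero-point-corrected energy each molecule's electronic energy is raised by the zero-point energy of its harmonic vibrations.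

The chloro member has a reaction energy of -53.7 kcal/mol in electronic energy, the 4-fluorophenyl member one of -49.1 kcal/mol: the chloro member is lower in reaction energy by 4.6 kcal/mol.

Taken in the zero-point-corrected energy, the reaction energy is -48.7 kcal/mol in the chloro member's case and -43.9 kcal/mol in the 4-fluorophenyl member's; the chloro member's reaction energy is the lower of the two, by 4.8 kcal/mol.

Run the 4-fluorophenyl member's reaction forwards and the chloro member's backwards, on paper: the energy of that exchange is the 4-fluorophenyl member's reaction energy less the chloro member's.

The step from electronic energy to the zero-point-corrected energy changes the reaction energy of the chloro member by +5.0 kcal/mol and that of the 4-fluorophenyl member by +5.2 kcal/mol; the difference reads +4.6 kcal/mol in electronic energy and +4.8 kcal/mol in the zero-point-corrected energy and so changes by 0.2 kcal/mol.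

In this class, where 333 pairs of 229 reactions are counted, this change of the kind of energy shifts a reaction energy by 5.6 kcal/mol and the difference within a pair by 0.1 kcal/mol, median sizes; in eight pairs out of ten the difference changes by at most 0.3 kcal/mol; a lower member is named in electronic energy in 217 pairs; in the zero-point-corrected energy that member stays lower in 214, gives way in none, and the call is too close in 3; that count includes this pair.

If the pair is a new one of this class, the difference in electronic energy is kept as the estimate in the zero-point-corrected energy, with 0.3 kcal/mol either way covering eight cases out of ten; of the 217 ranked pairs the ranking survives in 214; for a single reaction energy the median shift is 5.6 kcal/mol, two times the difference's 0.1 kcal/mol or more; agreement between the two settings is counted; the accuracy of the harmonic treatment is a separate matter.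

Held against that rule, this pair's difference changes by 0.2 kcal/mol, within the rule's 0.3 kcal/mol; the ranking is the same both times: the chloro member lies lower in electronic energy and in the zero-point-corrected energy.

How often such an estimate holds was counted on some computed cases of the class; for further cases it may hold less often.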